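The bonds that have to be broken in `F[C:1]1=[CH:4][CH2:5][C:6](=[O:2])[CH2:8]1>>[O+:2]#[C-:6].F[C:1]([CH:4]=[CH2:5])=[CH2:8]` are C5-C6 and C8-C6, and no pair of atoms that is unbonded on the left is joined by a new bond on the right.

As drawn, from left to right, this step is a cheletropic loss of carbon monoxide from a cyclic ketone to a diene.

The reactant `[O:2]=[C:6]1[CH2:5][CH:4]=[C:1](F)[CH2:8]1` is a five-membered ring of the carbon atoms C1, C4, C5, C6 and C8, with C6 as the carbonyl carbon and O2 as its oxygen. C5 and C8, the two ring atoms bonded to C6, are methylene groups. The fluorine sits on C1, and C4 carries one hydrogen. On the product side stand carbon monoxide `[C-:6]#[O+:2]`, made of C6 and O2, and the open-chain diene `[CH2:5]=[CH:4][C:1](=[CH2:8])F`, whose four carbons run C8, C1, C4, C5. C5-C4 rises to a double bond. C1-C8 rises to a double bond. C4-C1 drops to a single bond. C6-O2 is drawn double in the ketone and triple in carbon monoxide, where O2 bears a positive formal charge and C6 a negative one. C5 and C8 are the two methylene ends of the diene.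

The class is one in which one molecule becomes two; for both reaction energies the reactant side's energy is taken off the product side's: a difference between the separate, relaxed molecules of the two sides; geometries, harmonic frequencies and energies are all computed at B3LYP-D3(BJ)/def2-SVP in the gas phase. The correction of this step is -4.1 kcal/mol: its reaction energy is 26.3 kcal/mol in electronic energy and 22.2 kcal/mol with zero-point energy. Every vibration keeps some energy even at absolute zero, its zero-point energy; one molecule ends as two, so some vibrations have turned into free motion, and the product side holds less zero-point energy. For the 8,144 computed steps of whatever class in which one molecule becomes two, the largest with 24 non-hydrogen atoms, around a median of -3.8 kcal/mol, four in five of the corrections lie from -5.0 kcal/mol to -2.4 kcal/mol; for any such step of a class not counted here: take 3.8 kcal/mol off its electronic reaction energy; margin 1.4 kcal/mol. The 454 steps counted for this class have their median correction at -4.1 kcal/mol, and four in five of the corrections lie between -4.3 kcal/mol and -3.8 kcal/mol; this step's own correction lies inside that range. The finer rule puts the reaction energy with zero-point energy of a further step of the class at its electronic reaction energy less 4.1 kcal/mol, margin 0.3 kcal/mol, that range's farthest reach from its median; neither margin says how accurate a reaction energy is at this level: each measures the spread of the correction. On this step the coarser rule gives 22.5 kcal/mol against 22.2 kcal/mol computed: 0.3 kcal/mol apart, inside the coarser rule's margin of 1.4 kcal/mol. The class's rule on this step: 26.3 kcal/mol less 4.1 kcal/mol gives 22.2 kcal/mol, which is the computed value to the tenth; of the two the class's rule lands nearer.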